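`CC1(C)N=[CH:9][CH:4]1[CH:2]=[O:5]`

Let me start with the ring in which the bonds change. At the saddle point the reacting atoms form a ring of four atoms: C9, C4, C2 and O5. I want to see where each of them sits in the starting structure.

The reactant is `CC1(C)N=[CH:9][CH:4]1[CH:2]=[O:5]`. C4 is a ring carbon. It is bonded to C9, the carbon that carries the double bond to nitrogen. C4 also carries the aldehyde group, with C2 as its carbon and O5 as its oxygen. That gives me the chain C9, C4, C2, O5. The two ends of this chain are not bonded to each other yet.

Now the product, `CC1(C)N=[CH:9][O:5][CH:2]=[CH:4]1`. O5 is bonded to C9 here. The bond C9-O5 forms. The bond C9-C4 breaks. The bond C2-C4 rises to a double bond. The bond C2-O5 drops to a single bond. C9 moves from carbon to oxygen, and the aldehyde unit is taken into the ring. The small ring of the reactant has four members as drawn. The ring of the product has six.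

I commit to that reading: one bond forms, one bond breaks, two bonds change their order, all in the same step.

Now the energies. How high is the barrier? How does the number differ from one level to the next on the same set of optimised structures? I fix the convention before anything else: barriers are counted from the minimum at the reactant end of the path; unless something else is named they are given in electronic energy, in the gas phase, at B3LYP-D3(BJ)/def2-SVP.

I begin with the level of the geometries, where the climb to the saddle point comes out as a barrier of 55.7 kcal/mol in electronic energy above the minimum at the reactant end of the path at B3LYP-D3(BJ)/def2-SVP in the gas phase. The energy between the two ends is a -20.2 kcal/mol reaction energy in electronic energy between the minima at the two ends of the path at B3LYP-D3(BJ)/def2-SVP in the gas phase.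

Next level. The single points yield a barrier of 59.5 kcal/mol in electronic energy above the minimum at the reactant end of the path at M06-2X/def2-TZVP//B3LYP-D3(BJ)/def2-SVP in the gas phase. As for the shift, set against B3LYP-D3(BJ)/def2-SVP, M06-2X/def2-TZVP//B3LYP-D3(BJ)/def2-SVP raises the barrier, counted from the minimum at the reactant end of the path, by 3.8 kcal/mol, both in electronic energy in the gas phase. For the two ends I note a -20.7 kcal/mol reaction energy in electronic energy between the minima at the two ends of the path at M06-2X/def2-TZVP//B3LYP-D3(BJ)/def2-SVP in the gas phase.

Third level. Here I find a barrier of 59.0 kcal/mol in electronic energy above the minimum at the reactant end of the path at ωB97M-V/def2-TZVP//B3LYP-D3(BJ)/def2-SVP in the gas phase. With it comes a -17.8 kcal/mol reaction energy in electronic energy between the minima at the two ends of the path at ωB97M-V/def2-TZVP//B3LYP-D3(BJ)/def2-SVP in the gas phase. For the shift of the barrier, set against B3LYP-D3(BJ)/def2-SVP, ωB97M-V/def2-TZVP//B3LYP-D3(BJ)/def2-SVP raises the barrier, counted from the minimum at the reactant end of the path, by 3.3 kcal/mol, both in electronic energy in the gas phase.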